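`CC(C)[CH2:1][C@@H:5](C)[N+:3](C)(C)[O-:7]>>CC(C)/[CH:1]=[CH:5]\C.C[N:3](C)[OH:7]`

`C[C@@H:5]([CH2:1]C#N)[N+:3](C)(C)[O-:7]>>C/[CH:5]=[CH:1]\C#N.C[N:3](C)[OH:7]`

Read from left to right, both reactions drawn here are of one class: each is a Cope elimination.

The single change between the two structures is the group on C5: the isobutyl member carries an isobutyl group there, the cyanomethyl member a cyanomethyl group. Each reactant is a tertiary amine oxide. Its nitrogen, N3, bears two methyl groups, the oxygen O7 and the carbon C5, and C5 also bears a methyl group. N3 carries a formal positive charge and O7 a formal negative charge. The same atoms react in both members. O7 takes H1 from C1 within the one molecule: H1-O7 forms and H1-C1 breaks. C5-N3 breaks in the same step, and C1-C5 rises to a double bond. The changed group is joined to C5 through its methylene carbon, C1, which is itself a reacting atom. The part that differs stands directly on C1, next to C5: an isopropyl group in the isobutyl member, a cyano group in the cyanomethyl member. Each member gives an alkene, drawn cis, with the methyl group on C5 and the differing part on C1. The second product in both is dimethylhydroxylamine, in which O7 carries the former H1.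

The zero of both barriers is the reactant at its lowest located minimum; no structure is optimised anew for the other kind of energy: geometries and harmonic frequencies are those of B3LYP-D3(BJ)/def2-SVP; the level and the medium stay the same throughout: B3LYP-D3(BJ)/def2-SVP, in the gas phase; which barrier is the lower is said only for gaps over 1.0 kcal/mol; the free energies are for 298.15 K, each molecule taken as an ideal gas at 1 atm. The isobutyl member's barrier stands at 17.9 kcal/mol and the cyanomethyl member's at 11.5 kcal/mol in electronic energy: the cyanomethyl member has the lower barrier, by 6.4 kcal/mol. In free energy the calculation gives 14.0 kcal/mol for the isobutyl member and 8.6 kcal/mol for the cyanomethyl member: the cyanomethyl member has the lower barrier, by 5.4 kcal/mol. The change from electronic energy to free energy moves the isobutyl member's barrier by -3.9 kcal/mol and the cyanomethyl member's by -2.9 kcal/mol; the cyanomethyl member's barrier less the isobutyl member's makes a gap of -6.4 kcal/mol before the change and of -5.4 kcal/mol after, a move of 1.0 kcal/mol. Over 65 counted pairs, made of 82 reactions of this class, the same change of the kind of energy moves a barrier by 4.5 kcal/mol in the median and a pair's gap by 0.9 kcal/mol, sizes without sign; eight of ten gaps move by 1.5 kcal/mol or less; where the gap is called in electronic energy, in 57 pairs, the order holds in free energy in 46, turns in none and is too close to call in 11; the class's count takes in this pair too. If a further pair of this class is in question, the gap in free energy is estimated as the gap in electronic energy, plus or minus 1.5 kcal/mol in eight cases of ten; a barrier by itself moves by 4.5 kcal/mol in the median, at least twice as far as a gap (0.9 kcal/mol); none of these numbers says how accurate the harmonic treatment is. This pair's own move of the gap, 1.0 kcal/mol, lies within the 1.5 kcal/mol that covers eight cases of ten; the order of the two holds, with the cyanomethyl member the lower in electronic energy as in free energy.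

How often such an estimate holds was counted on some computed cases of the class; for further cases it may hold less often.

Outside that comparison, on the same geometries, the more reliable ωB97M-V/def2-TZVP gives electronic barriers of 28.0 kcal/mol for the isobutyl member and 16.3 kcal/mol for the cyanomethyl member.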